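`[CuH:1]<-1<-2(<-[CH:4](=[CH2:3]1)CN(C(=O)[C@@]1(c3ccsc3)C[C@H]1CN)C)<-[P](C)(CCC[P]2(C)C)C`

A: The organic partner is an amide with an allyl group on its nitrogen, and its alkene, C3-C4, is bound side-on to Cu1, which also carries the hydride H1.

B: Show me the step.

A: Here it is: `[CuH:1]<-1<-2(<-[CH:4](=[CH2:3]1)CN(C(=O)[C@@]1(c3ccsc3)C[C@H]1CN)C)<-[P](C)(CCC[P]2(C)C)C>>[Cu:1]<-1(<-[P](C)(C)CCC[P]1(C)C)[CH2:3][CH2:4]CN(C)C([C@]1(C[C@H]1CN)c1ccsc1)=O`.

B: How do I read the bonds to the metal?

A: An arrow in the drawing marks a ligand atom that lends electrons to the metal, and neighbouring carbons with arrows are held side-on as one unit.

B: What else sits on the metal?

A: At the start Cu1 holds bis(dimethylphosphino)propane. Both phosphorus atoms are on Cu1 and form a six-membered ring with it.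

B: C3 is the end carbon of the alkene, and C4 carries the chain to the amide nitrogen. That nitrogen also has a methyl group, and the carbonyl carbon sits on a cyclopropane ring bearing an aminomethyl group and an aromatic ring with sulfur. Which atoms move?

A: As drawn, C4-H1 forms while Cu1-H1 and Cu1-C4 break. What happens here is an insertion of an alkene into a copper-hydrogen bond that leaves copper on the end carbon.

B: Which way does the hydrogen add, and who decided that?

A: The direction of addition was set by the drawing and not chosen by the calculation, and the direction with Cu1 on C4 is not part of this account.

B: Could the hydride go for another group of the molecule first?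

A: Whether the hydride would take another group of the molecule first was not examined.

B: Does this walk cover the whole cycle?

A: This is a single step of the cycle, from a complex treated as formed.

B: Which spin state did you take?

A: All three points were computed as singlets. The neural network potential OrbMol v2 provided both geometries and energies; the potential was trained to reproduce ωB97M-V/def2-TZVPD, and a small network, taught at that level on copper hydride insertions that leave copper on the inner carbon and on like steps at other metals, but on none that leave copper on the end carbon, corrected both geometries and energies.

B: Let us walk the shape, beginning with the hydride on copper. What happens there?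

A: At the start Cu1-H1 is 1.58 Å, at the saddle point 1.61 Å.

B: What does the carbon on the metal do?

A: Cu1-C4 moves from 2.14 Å at the start to 2.11 Å at the transition state.

B: And the incoming hydrogen?

A: At the transition state C4-H1 reads 1.65 Å.

B: What about the alkene itself?

A: At the start C4-C3 is 1.37 Å, at the transition state 1.42 Å.

B: Can you give me the shape at the end as well?

A: No bond lengths are quoted for the end, as too few were checked.

B: Now the energies. What does the step cost?

A: Gas-phase electronic energy is meant, measured from the starting minimum. Getting there takes a climb of 8.3 kcal/mol to the saddle point. The barrier is that of one initial conformer.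

B: And the overall balance?

A: Counted from the start, the final form is 13.4 kcal/mol lower. That leaves 21.7 kcal/mol for the reverse step.

B: Does the moving hydrogen get any correction in these figures?

A: Zero-point energy is missing from the electronic energies, while a hydrogen moves in this step.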